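Let us start with what you can read off the drawings. The first partner, `C1CC1[N+:1](=[CH2:9])[O-:5]`, has a nitrogen N1 that carries a formal positive charge and three neighbours: a cyclopropyl ring, the methylene carbon C9 through a double bond, and the oxygen O5, which carries the formal negative charge. The second partner, `C/[CH:4]=[CH:3]/C=O`, is an alkene. Its carbon C4 bears a methyl group, and its carbon C3 bears the aldehyde group. The two substituents are drawn trans across the double bond.

Now look at the product, `C[C@H:4]1[CH2:9][N:1](C2CC2)[O:5][C@@H:3]1C=O`. What has been made? A ring of five atoms as drawn, running from C4 to C9, on to N1, to O5, to C3 and back. The cyclopropyl group is still on N1, the methyl group still on C4, the aldehyde still on C3.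

Which bonds must change to get there? C9-C4 forms, and O5-C3 forms. Inside the partners, C9-N1 drops to a single bond, and C4-C3 drops to a single bond. In the calculation, the reacting atoms form a ring of five atoms at the transition state, the arrangement is exo, and the enal is s-cis.

That leaves you with three open questions. Where on the path does the transition state lie? How high is it? And do the carbon-carbon bond and the carbon-oxygen bond close together, or one after the other?

Two conventions, then we walk. For the bonds, by bond order is meant the Wiberg bond order in the IAO basis. For the energies, unless something else is named, an energy here is an electronic energy at B3LYP-D3(BJ)/def2-SVP in the gas phase, and a barrier is counted from the complex of the two partners.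

Begin on the reactant side and keep your eye on the two gaps, the one from C9 to C4 and the one from O5 to C3. In the calculation, at 26% of the stretch of the path in which the bonds change the electronic energy at B3LYP-D3(BJ)/def2-SVP in the gas phase is 9.5 kcal/mol above the complex of the two partners, with C9-C4 at 2.19 Å (bond order 0.28), O5-C3 at 2.48 Å (0.14). Read the two distances side by side, and then the two bond orders.

Where is the top? According to the computed path, the transition state lies at 38% of the stretch of the path in which the bonds change. How high is it? The path's own level yields a barrier of 11.8 kcal/mol in electronic energy above the complex of the two partners at B3LYP-D3(BJ)/def2-SVP in the gas phase. A second level on the same geometry yields a barrier of 16.3 kcal/mol in electronic energy above the complex of the two partners at ωB97M-V/def2-TZVP//B3LYP-D3(BJ)/def2-SVP in the gas phase.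

What about the sequence of the two new bonds? Each has a midpoint you can locate. On the carbon side, C9-C4 reaches half of its change at 38% of the stretch of the path in which the bonds change. On the oxygen side, O5-C3 reaches half of its change at 69% of that stretch. As a verdict on the sequence, along the path O5-C3 lags behind C9-C4.

Does that mean an intermediate between two separate events? On that point, along the path the bonds change in one stage.

Finally, go to the product end of the stretch and look once again at the same two contacts, now as ring bonds. There, at 100% of the stretch of the path in which the bonds change the electronic energy at B3LYP-D3(BJ)/def2-SVP in the gas phase is 6.8 kcal/mol below the complex of the two partners, with C9-C4 at 1.56 Å (bond order 0.95), O5-C3 at 1.55 Å (0.86).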